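How high is the barrier of this step, and how far does that number differ from one level of theory to another?

Start with the drawing: `CO[c:6]1nc[cH:5][n:1][n:2]1.c1cncc(C[C:3]#[CH:7])c1>>CO[c:6]1nc[cH:5][cH:7][c:3]1Cc1cccnc1.[N:1]#[N:2]`. In the triazine, a six-membered ring has three nitrogens, and two of them, N1 and N2, are bonded to each other. A methoxy group sits on C6, the ring carbon bonded to N2, and C5, the ring carbon bonded to N1, carries a hydrogen. In the alkyne, the end carbon C7 carries a hydrogen, and C3 carries a methylene group that links it to a pyridine ring. On the right-hand side, C6-C3 and C5-C7 are new bonds, C6-N2 and N1-C5 are lost, and N1 and N2 leave as dinitrogen. As drawn, from left to right, this step is a Diels-Alder reaction of a triazine or pyridazine with an alkyne in which dinitrogen leaves in the same kinetic step. From the saddle point the path followed at this level leads down to the aromatic ring and dinitrogen and passes the bicyclic adduct's geometry without stopping at a minimum.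

The saddle point and the minima on both sides were optimised at B3LYP-D3(BJ)/def2-SVP, and every other level here is a single point on those structures. Two questions stand open. How high is the barrier at the geometry's own level? And what do the other levels give?

From here on, unless something else is named, an energy here is an electronic energy at B3LYP-D3(BJ)/def2-SVP in the gas phase and a barrier is counted from the separated molecules. The geometry's own level comes to a 20.9 kcal/mol barrier in electronic energy above the separated molecules at B3LYP-D3(BJ)/def2-SVP in the gas phase. Taking the other levels one after another, the opening single point gives a 30.2 kcal/mol barrier in electronic energy above the separated molecules at B3LYP/def2-SVP//B3LYP-D3(BJ)/def2-SVP in the gas phase. The next one comes to a 24.1 kcal/mol barrier in electronic energy above the separated molecules at ωB97X-D/def2-SVP//B3LYP-D3(BJ)/def2-SVP in the gas phase. With another basis set, the calculation arrives at a 25.9 kcal/mol barrier in electronic energy above the separated molecules at ωB97X-D/6-311+G(d,p)//B3LYP-D3(BJ)/def2-SVP in the gas phase. Another functional and basis set bring a 25.5 kcal/mol barrier in electronic energy above the separated molecules at ωB97M-V/def2-TZVP//B3LYP-D3(BJ)/def2-SVP in the gas phase. The final single point stands at a 26.0 kcal/mol barrier in electronic energy above the separated molecules at M06-2X/def2-TZVP//B3LYP-D3(BJ)/def2-SVP in the gas phase.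

Now the reaction energies. The geometry's own level has a -100.6 kcal/mol reaction energy in electronic energy between the separate, relaxed molecules of the two sides at B3LYP-D3(BJ)/def2-SVP in the gas phase. In the same order, the single points begin with a -95.8 kcal/mol reaction energy in electronic energy between the separate, relaxed molecules of the two sides at B3LYP/def2-SVP//B3LYP-D3(BJ)/def2-SVP in the gas phase. Next comes a -102.3 kcal/mol reaction energy in electronic energy between the separate, relaxed molecules of the two sides at ωB97X-D/def2-SVP//B3LYP-D3(BJ)/def2-SVP in the gas phase. Then there is a -101.2 kcal/mol reaction energy in electronic energy between the separate, relaxed molecules of the two sides at ωB97X-D/6-311+G(d,p)//B3LYP-D3(BJ)/def2-SVP in the gas phase. After that stands a -101.7 kcal/mol reaction energy in electronic energy between the separate, relaxed molecules of the two sides at ωB97M-V/def2-TZVP//B3LYP-D3(BJ)/def2-SVP in the gas phase. The row closes with a -100.4 kcal/mol reaction energy in electronic energy between the separate, relaxed molecules of the two sides at M06-2X/def2-TZVP//B3LYP-D3(BJ)/def2-SVP in the gas phase.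

That leaves your second question, level by level against the geometry's own. To begin with, from B3LYP-D3(BJ)/def2-SVP to B3LYP/def2-SVP//B3LYP-D3(BJ)/def2-SVP the barrier, counted from the separated molecules, rises by 9.3 kcal/mol; both barriers are in electronic energy in the gas phase. Next, from B3LYP-D3(BJ)/def2-SVP to ωB97X-D/def2-SVP//B3LYP-D3(BJ)/def2-SVP the barrier, counted from the separated molecules, rises by 3.2 kcal/mol; both barriers are in electronic energy in the gas phase. Then, from B3LYP-D3(BJ)/def2-SVP to ωB97X-D/6-311+G(d,p)//B3LYP-D3(BJ)/def2-SVP the barrier, counted from the separated molecules, rises by 5.0 kcal/mol; both barriers are in electronic energy in the gas phase. Further on, from B3LYP-D3(BJ)/def2-SVP to ωB97M-V/def2-TZVP//B3LYP-D3(BJ)/def2-SVP the barrier, counted from the separated molecules, rises by 4.6 kcal/mol; both barriers are in electronic energy in the gas phase. Finally, from B3LYP-D3(BJ)/def2-SVP to M06-2X/def2-TZVP//B3LYP-D3(BJ)/def2-SVP the barrier, counted from the separated molecules, rises by 5.1 kcal/mol; both barriers are in electronic energy in the gas phase.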